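`CC(=O)C[CH2:3][c:5]1[n:2][o:1][c:8](=O)[o:6]1>>CC(=O)C[CH2:3][N:2]=[C:5]=[O:6].O=[C:8]=[O:1]`

`O=[c:8]1[o:1][n:2][c:5]([CH2:3]CCc2ccccc2)[o:6]1>>O=[C:8]=[O:1].c1ccc(CC[CH2:3][N:2]=[C:5]=[O:6])cc1`

The pair shown is made of two reactions of a single class: each time, from left to right as drawn, a loss of carbon dioxide from a dioxazolone to an isocyanate (the Lossen type).

Both reactions start from the same five-membered ring, a dioxazolone, and both have carbon dioxide on the right-hand side. The left-hand side of each reaction is one molecule: the ring of O1, N2, C5, O6 and C8, with an exocyclic oxygen on C8 and a carbon chain joined to C5 through the methylene carbon C3. The right-hand side of each is two molecules. Carbon dioxide holds C8, its exocyclic oxygen and O1. The isocyanate holds the chain, with C3 bonded to N2 and C5 bonded to N2 and O6. The right-hand side has one new bond: C3-N2 forms. Three bonds are gone: C3-C5 breaks, N2-O1 breaks and C8-O6 breaks. C5-O6 rises to a double bond, and O1-C8 rises to a double bond. The two members differ in one group on the chain. In the acetyl member an acetyl group stands on the methylene carbon next to C3, and in the benzyl member a benzyl group stands on that same carbon. On the left-hand side this carbon is two bonds from C5, and on the right-hand side two bonds from N2. Either group sits one methylene away from C3, on no atom whose bonds change and next to none.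

Right-hand side less left-hand side, taken between the separate, relaxed molecules of the two sides: that is either member's reaction energy; the level B3LYP-D3(BJ)/def2-SVP and electronic energy are common to the four reaction energies; lower means more negative or less positive, and a lower member is named only where the two differ by more than 1.0 kcal/mol; reactants and products keep their gas-phase structures, and the solvent model is applied to these in a single-point calculation.

For the reaction energy in the gas phase the calculation returns -38.7 kcal/mol for the acetyl member and -37.8 kcal/mol for the benzyl member; neither is named as the lower, since 0.9 kcal/mol is too close to call.

The reaction energies in a conductor-like polarizable continuum model of toluene are -38.4 kcal/mol (the acetyl member) and -37.0 kcal/mol (the benzyl member): the acetyl member is lower in reaction energy by 1.4 kcal/mol.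

Run the benzyl member's reaction forwards and the acetyl member's backwards, on paper: the energy of that exchange is the benzyl member's reaction energy less the acetyl member's.

From the gas phase to the conductor-like model of toluene, +0.3 kcal/mol is the shift of the acetyl member's reaction energy and +0.8 kcal/mol that of the benzyl member's; with its sign, the difference is +0.9 kcal/mol before and +1.4 kcal/mol after the change, 0.5 kcal/mol apart.

For this class the count runs over 269 pairs, which draw on 190 reactions: a reaction energy shifts by 0.6 kcal/mol in the median, a difference by 0.1 kcal/mol (sizes only); eight in ten differences change by 0.3 kcal/mol at most; for the 104 pairs that can be ranked in the gas phase, the ranking in the conductor-like model of toluene is the same in 100, reversed in none and too close to call in 4; the pairs counted for the class include this pair.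

Looking ahead to the next pair of this class, carry the difference in the gas phase over unchanged; eight times out of ten the difference in the conductor-like model of toluene lies within 0.3 kcal/mol of that; of the 104 ranked pairs the ranking survives in 100; single reaction energies are shifted at least twice as much, 0.6 kcal/mol against 0.1 kcal/mol in the median; the accuracy of the continuum model is not what these counts test.

Carried over unchanged, this pair's difference would be off by 0.5 kcal/mol, outside the 0.3 kcal/mol allowed; in the gas phase no lower member can be named, while in the conductor-like model of toluene the acetyl member lies lower.

How often such an estimate holds was counted on some computed cases of the class; for further cases it may hold less often.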